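What the forecaster could see was limited to the two drawn molecules, the adduct, the bonds that change, the level and the medium; no computed length, energy or bond order was at hand. The structures themselves are quickly described: partner A is `Cl[c:4]1[cH:7][cH:6][cH:3]o1`, which bears C3, C4, C6 and C7, and partner B is `N#C/[CH:1]=[CH:9]/Cl`, which bears C1 and C9. Partner A is a five-membered ring with one oxygen atom, and its chlorine stands on C4. Partner B carries the cyano group on C1 and a chlorine on C9. Two new bonds, C4-C1 and C3-C9, are to be made, and they close the oxygen-bridged bicyclic product `N#C[C@H]1[C@H](Cl)[C@H]2C=C[C@]1(Cl)O2`. At the saddle point the reacting atoms form a ring of six, and the path treated is the endo one.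

From these drawings the forecaster reasoned toward four quantities. It reasoned that the cyano group on C1 should make C9 the more electrophilic end of the alkene. The chlorine on C4 was thought to feed electron density into the ring and so to make the remote carbon C3 the more nucleophilic end. The forecaster concluded that C3-C9 should be the shorter of the two contacts at the saddle point, and that C4-C1 should be the longer one, since two substituted carbons meet there. On the barrier, the forecaster argued that the five-membered ring should be a reluctant diene and that the ring chlorine should weaken it further as a donor. The alkene was thought to be an acceptor of middling strength, and the cost of bringing two molecules together was expected to add to the climb. As to position, the forecaster judged that the saddle point should lie centrally between the two sides.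

The geometry comes first. The optimised saddle point carries a single imaginary frequency of 550i cm-1, and the path has a single stage. Along the contact between the two substituted carbons, the structure has C4-C1 at 2.27 Å at the transition state. The forecast of 2.45 Å for C4-C1 was 0.18 Å too long. The other contact joins the unsubstituted ring carbon to the chlorine-bearing carbon of partner B, and here the calculation finds C3-C9 at 1.99 Å. On this distance, the forecast of 2.15 Å for C3-C9 was 0.16 Å too long.

How far the bonding has come needs a convention: the charges are IAO charges and the bond orders are of Wiberg's kind, in the IAO basis, at B3LYP-D3(BJ)/def2-SVP. By this measure, C4-C1 has covered 36% of the way to its product bond order at the transition state, and C3-C9 has covered 54% of the way to its product bond order. Averaged, the two forming bonds have made 45% of their change in bond order on average. Regarding the place of the saddle point between the two sides, the blind forecast that the transition state would be central holds: this is a central transition state.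

The electron flow between the fragments can be stated as well: partner A has given up 0.20 e of charge at the transition state. Among the frontier orbitals, the gap from the HOMO of partner B to the LUMO of partner A at B3LYP-D3(BJ)/def2-SVP, 7.7 eV, is larger than the gap from the HOMO of partner A to the LUMO of partner B at B3LYP-D3(BJ)/def2-SVP, 4.3 eV.

The energies need their convention too: unless something else is named, an energy here is a free energy (low modes after Grimme, 1 M) at ωB97M-V/def2-TZVP on geometries from B3LYP-D3(BJ)/def2-SVP in the gas phase, and a barrier is counted from the separated molecules. A decomposition of the electronic barrier is available, in which the 21.3 kcal/mol of electronic energy to distort partner A, the 16.6 kcal/mol of electronic energy to distort partner B and the electronic interaction energy of -21.2 kcal/mol between them add up to the barrier of 16.7 kcal/mol in electronic energy above the separated molecules at B3LYP-D3(BJ)/def2-SVP in the gas phase. The continuum models were also applied to the electronic barrier; for one of them, going from the gas phase to the SMD (solvation model based on density) continuum model of acetonitrile at B3LYP-D3(BJ)/def2-SVP, in electronic energy, lowers the barrier, counted from the separated molecules, by 1.1 kcal/mol. For the step as a whole the computation yields a reaction energy of -0.8 kcal/mol in free energy (low modes after Grimme, 1 M) between the separate, relaxed molecules of the two sides at ωB97M-V/def2-TZVP//B3LYP-D3(BJ)/def2-SVP in the gas phase. The choice of functional matters for the height of the climb, and two of the alternatives mark the spread. One of them leads to a barrier of 26.2 kcal/mol in free energy (low modes after Grimme, 1 M) above the separated molecules at PBE0-D3(BJ)/def2-SVP//B3LYP-D3(BJ)/def2-SVP in the gas phase. Another leads to a barrier of 38.1 kcal/mol in free energy (low modes after Grimme, 1 M) above the separated molecules at B3LYP/6-31G(d)//B3LYP-D3(BJ)/def2-SVP in the gas phase. The reference treatment of this discussion arrives at a barrier of 32.8 kcal/mol in free energy (low modes after Grimme, 1 M) above the separated molecules at ωB97M-V/def2-TZVP//B3LYP-D3(BJ)/def2-SVP in the gas phase. Against that value, the blind forecast of 28.0 kcal/mol for the barrier in free energy (low modes after Grimme, 1 M) above the separated molecules at ωB97M-V/def2-TZVP//B3LYP-D3(BJ)/def2-SVP in the gas phase was 4.8 kcal/mol too low.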